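Which groups sit on the reacting atoms of `C1COC([C:7](/[CH:2]=[CH:5]/COC[CH:8]=[CH2:9])=[CH2:1])O1>>C1COC([C:7]2=[CH:2][C@H:5]3COC[C@@H:8]3[CH2:9][CH2:1]2)O1`? C7 carries the cyclic acetal group, a five-membered ring with two oxygens, and it is double-bonded to the terminal carbon C1. C2 is joined to C7 by a single bond and shares a trans double bond with C5. C5 carries a methylene, which leads through the ether oxygen and a second methylene to C8. C8 is double-bonded to the terminal carbon C9. So a three-atom tether links C5 to C8.

What has to change? C5-C8 forms and C1-C9 forms. C2-C7 rises to a double bond. C5-C2 drops to a single bond, C7-C1 drops to a single bond and C8-C9 drops to a single bond. The product `C1=C(C2OCCO2)CC[C@H]2COC[C@H]12` holds a six-membered carbon ring fused to a five-membered ring with the ether oxygen in it. The step drawn here, read from left to right, is an intramolecular Diels-Alder reaction. The saddle point in question has the trans shape.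

What should the climb cost? The forecaster reasoned that the acetal group and the plain alkene would offer no strong polarization to lower the barrier. It reasoned that the tether should hold the two units close and remove much of the entropic cost. The forecaster expected the trans path to twist the short tether and to carry a barrier above that of a relaxed intermolecular case.

And what should the step release? The forecaster reasoned that trading two carbon-carbon pi bonds for two sigma bonds should be strongly exothermic. It expected the new fused bicycle and some lost conjugation at the acetal to cost part of that release, but it was mistaken about the acetal, which is attached through a saturated carbon and has no conjugation to lose.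

Before any number, what does a barrier mean here? Barriers are counted from the reactant at its lowest located minimum; unless something else is named they are given in electronic energy, in the gas phase, at ωB97M-V/def2-TZVP//B3LYP-D3(BJ)/def2-SVP. How high, then, is the saddle point? The calculation arrives at a 26.4 kcal/mol barrier in electronic energy above the reactant at its lowest located minimum at ωB97M-V/def2-TZVP//B3LYP-D3(BJ)/def2-SVP in the gas phase. Concerning that height, the blind forecast of 27.0 kcal/mol for the barrier in electronic energy above the reactant at its lowest located minimum at ωB97M-V/def2-TZVP//B3LYP-D3(BJ)/def2-SVP in the gas phase lies 0.6 kcal/mol over the calculated value and counts as a hit.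

What do other levels give on the same structures? On the geometries optimised at B3LYP-D3(BJ)/def2-SVP, the saddle point's and those of the minima on both sides, the barrier in electronic energy above the reactant at its lowest located minimum in the gas phase comes to 22.2 kcal/mol at B3LYP-D3(BJ)/def2-SVP, 25.6 kcal/mol at M06-2X/6-311+G(d,p), 19.8 kcal/mol at PBE0-D3(BJ)/def2-SVP, 25.5 kcal/mol at ωB97X-D/def2-SVP and 26.4 kcal/mol at ωB97M-V/def2-TZVP. How large is each shift from the level that made the geometries? Set against B3LYP-D3(BJ)/def2-SVP, M06-2X/6-311+G(d,p)//B3LYP-D3(BJ)/def2-SVP raises the barrier, counted from the reactant at its lowest located minimum, by 3.3 kcal/mol, both in electronic energy in the gas phase. Next, set against B3LYP-D3(BJ)/def2-SVP, ωB97X-D/def2-SVP//B3LYP-D3(BJ)/def2-SVP raises the barrier, counted from the reactant at its lowest located minimum, by 3.3 kcal/mol, both in electronic energy in the gas phase. Last, set against B3LYP-D3(BJ)/def2-SVP, PBE0-D3(BJ)/def2-SVP//B3LYP-D3(BJ)/def2-SVP lowers the barrier, counted from the reactant at its lowest located minimum, by 2.4 kcal/mol, both in electronic energy in the gas phase.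

Where does the step lead? The path ends with a reaction energy of -41.9 kcal/mol in electronic energy between the minima at the two ends of the path at ωB97M-V/def2-TZVP//B3LYP-D3(BJ)/def2-SVP in the gas phase. The calculation also has a reaction energy of -39.5 kcal/mol in electronic energy between the minima at the two ends of the path at B3LYP-D3(BJ)/def2-SVP in the gas phase. The step shows a reaction energy of -38.9 kcal/mol in electronic energy between the separate, relaxed molecules of the two sides at ωB97M-V/def2-TZVP//B3LYP-D3(BJ)/def2-SVP in the gas phase. The blind forecast of -35.0 kcal/mol for the reaction energy in electronic energy between the separate, relaxed molecules of the two sides at ωB97M-V/def2-TZVP//B3LYP-D3(BJ)/def2-SVP in the gas phase lies 3.9 kcal/mol over the calculated value.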